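`N#CC[N:6]=[N+:3]=[N-:5].CC/[CH:9]=[CH:4]\C>>CC[C@H:9]1[N:5]=[N:3][N:6](CC#N)[C@H:4]1C`

`N#CC[N:6]=[N+:3]=[N-:5].CO/[CH:9]=[CH:4]\C>>CO[C@H:9]1[N:5]=[N:3][N:6](CC#N)[C@H:4]1C`

The two reactions shown share their class: either one, taken from left to right as drawn, is a 1,3-dipolar cycloaddition of an azide to an alkene.

The single change between the two structures is the group on C9: the ethyl member carries an ethyl group there, bonded through its methylene carbon, and the methoxy member carries a methoxy group, bonded through its oxygen. On the left-hand side of each reaction stand two separate molecules. One is the same azide in both members, with a cyanomethyl group on N6, N3 in the middle of the nitrogen chain and N5 at its end; N3 bears a positive and N5 a negative formal charge. The other is an alkene with the double bond C4-C9, a methyl group on C4 and the varied group on C9. On the right-hand side stands one molecule, which contains a ring of five atoms: N6, N3, N5, C9 and C4. Two bonds form, N6-C4 and N5-C9, and each links the two molecules of the left-hand side. C4-C9 drops to a single bond, N6-N3 drops to a single bond, and the formal charges on N3 and N5 are gone. The varied group stands directly on C9, an atom whose bonds change: on the left-hand side on a carbon of the double bond, on the right-hand side on a ring carbon bonded to N5.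

Both reaction energies are defined alike: the difference between the separate, relaxed molecules of the two sides, with the left-hand side subtracted; lower means more negative or less positive, and a lower member is named only where the two differ by more than 1.0 kcal/mol; the level B3LYP-D3(BJ)/def2-SVP and electronic energy are common to the four reaction energies; the structures of reactants and products were optimised once, in the gas phase, and both media use them.

In the gas phase, -32.6 kcal/mol is computed as the reaction energy of the ethyl member, -31.5 kcal/mol as that of the methoxy member; the ethyl member's reaction energy is the lower of the two, by 1.1 kcal/mol.

In a conductor-like polarizable continuum model of toluene the ethyl member shows a reaction energy of -33.2 kcal/mol, the methoxy member one of -31.6 kcal/mol; the ethyl member's reaction energy is the lower of the two, by 1.6 kcal/mol.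

Subtracting the ethyl member's reaction energy from the methoxy member's gives the energy of a formal exchange: the methoxy member's reaction forwards, the ethyl member's backwards.

As the medium changes, the ethyl member's reaction energy shifts by -0.6 kcal/mol, the methoxy member's by -0.1 kcal/mol; the difference between the two changes by 0.5 kcal/mol, from +1.1 kcal/mol to +1.6 kcal/mol.

From 758 reactions of this class 837 pairs were formed and counted: the median sizes are 0.5 kcal/mol for the shift of a reaction energy and 0.3 kcal/mol for the change of a difference; in eight pairs out of ten the change stays at 0.7 kcal/mol or less; ranking is possible in the gas phase for 574 pairs: in the conductor-like model of toluene the ranking comes out the same in 541, opposite in none, too close to call in 33; this pair was itself counted for the class.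

If a pair is a new one of this class, the difference in the conductor-like model of toluene can be put equal to the one in the gas phase, a rule that is off by 0.7 kcal/mol or less eight times out of ten; the lower member stays the lower in 541 of 574 pairs that can be ranked; single reaction energies are shifted more, but less than twice as much: 0.5 kcal/mol against 0.3 kcal/mol in the median; whether the continuum model is right in itself, these counts do not say.

This pair's own difference changes by 0.5 kcal/mol between the two settings, within the rule's 0.7 kcal/mol; the ranking is the same both times: the ethyl member lies lower in the gas phase and in the conductor-like model of toluene.

How often such an estimate holds was counted on some computed cases of the class; for further cases it may hold less often.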